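`[C@@H]12[C@H](CCCC2)N(c2c(c(N)nc(n2)N)C#N)[C@H](c2nc3ccc[c:5]([Cl:1])c3c(n2N2CCOCC2)=O)C1.c1c[c:7]([O-:3])ccc1`

As drawn, the reacting carbon C5 carries chlorine Cl1, sits in the benzene ring of a fused two-ring core, and has a ring-fusion carbon beside it that bears a carbonyl group: `[C@@H]12[C@H](CCCC2)N(c2c(c(N)nc(n2)N)C#N)[C@H](c2nc3ccc[c:5]([Cl:1])c3c(n2N2CCOCC2)=O)C1.c1c[c:7]([O-:3])ccc1>>c1(c(C#N)c(nc(N)n1)N)N1[C@H](c2n(c(=O)c3c(ccc[c:5]3[O:3][c:7]3ccccc3)n2)N2CCOCC2)C[C@H]2[C@@H]1CCCC2.[Cl-:1]`. The other neighbour of C5 in that ring is a carbon bearing hydrogen. The nitrogen next to the carbonyl carries a morpholine ring. The phenoxide has its negative charge on O3, which sits on ring carbon C7. Reading the labels across the arrow, C5-O3 forms and C5-Cl1 breaks, giving chloride.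

As drawn, the step is an attack of an anionic nucleophile at an aromatic carbon that carries a halogen.

The forecaster reasoned that negative charge from the attack could reach that carbonyl. It judged this activation to be moderate. The forecaster expected the anion to give up part of its stabilization in reaching C5. It thought the neighbouring carbonyl oxygen would repel the incoming oxygen. The forecaster concluded that both costs would raise the barrier above what the electronic activation alone would suggest. The forecaster pictured C5-O3 as substantially formed but long at the saddle point. It expected C5-Cl1 to be moderately stretched, because chloride departure would run somewhat behind oxygen attachment.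

How far apart do the reacting atoms sit? The computation finds C5-Cl1 measuring 1.74 Å at the reactant end of the path, and then lengths of 1.84 Å for C5-O3 and 1.78 Å for C5-Cl1 at the transition state. For the finished bond, the computed structure shows a C5-O3 separation of 1.38 Å at the path's end. On the forming bond, the blind forecast of 1.87 Å for C5-O3 at the saddle was 0.03 Å too long. The forecast of 2.03 Å for C5-Cl1 was 0.25 Å too long.

Lengths alone give only part of the story, and bond orders add to it: Wiberg bond orders and charges were taken from GFN2-xTB. The computed structure has C5-O3 with a bond order of 0.45 at the transition state and C5-Cl1 with a bond order of 0.92. On the phenoxide, the computation returns C7-O3 with a bond order of 1.23. Which partner gives electrons? The phenoxide has given up charge at the saddle point, and the substrate has taken up charge at the saddle point.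

Now for how high the step stands. For the energies, barriers count from the complex of both partners, in gas-phase electronic energy, where nothing else is named. The source of both geometries and energies is OrbMol v2, which is a neural network potential. The step has to clear a 26.1 kcal/mol barrier. The blind guess of 23.0 kcal/mol for the barrier turned out 3.1 kcal/mol too low. The overall balance of the step is a -21.4 kcal/mol reaction energy, between the minima at either end, the products staying together as one complex. A single initial conformer underlies the barrier. The potential approximates ωB97M-V with def2-TZVPD. A fit to DFT on related steps lowered the energy of the saddle point by three tenths of a kcal/mol.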